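Which bonds have to be made and broken in `Clc1ccccc1[C:7]#[N+:4][O-:9].C[C:1](F)=[CH2:5]>>C[C@@:1]1(F)[C:7](c2ccccc2Cl)=[N:4][O:9][CH2:5]1`?

As drawn, from left to right, this step is a 1,3-dipolar cycloaddition of a nitrile oxide to an alkene.

Two bonds form: C7-C1 and O9-C5. No bond breaks outright as drawn. C7-N4 drops from a triple to a double bond, and C1-C5 drops to a single bond.

What are the two molecules on the left? The first is the nitrile oxide. Its C7 carries an ortho-chlorophenyl group and is triple-bonded to N4, which bears a formal positive charge. N4 is bonded to O9, which bears a formal negative charge. The second is the alkene. Its C1 bears a fluorine atom and a methyl group, and its C5 is a methylene end.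

What stands on the right? It is one neutral molecule, with no formal charge on N4 or O9, built around a five-membered ring that runs C7, N4, O9, C5, C1.

Where does the unsymmetrical alkene attach? Its fluorine-bearing carbon is joined to the carbon of the nitrile oxide, and its methylene end to the oxygen. C1 now carries four different groups and is a stereocentre, drawn as one configuration.

The energies are electronic, in the gas phase; the geometries come from B3LYP-D3(BJ)/def2-SVP and stay the same at both levels; reaction energies are differences between the separate, relaxed molecules of the two sides.

For this step the calculation gives a reaction energy of -37.5 kcal/mol at B3LYP-D3(BJ)/def2-SVP and of -44.4 kcal/mol at ωB97M-V/def2-TZVP: a shift of -6.9 kcal/mol.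

Over 1,539 counted steps of this class, the median shift is -7.2 kcal/mol, with eight of ten between -9.6 kcal/mol and -5.8 kcal/mol; among those counted, this step lies inside that span.

As to a further step of the class, the class's rule gives that step's reaction energy at ωB97M-V/def2-TZVP as the one at B3LYP-D3(BJ)/def2-SVP less 7.2 kcal/mol, give or take 2.4 kcal/mol (how far that span reaches from its median); the margin tells how well the one level can stand in for the other in this class, not how accurate either is.

For this step the rule yields -37.5 kcal/mol less 7.2 kcal/mol, that is -44.7 kcal/mol; at ωB97M-V/def2-TZVP the calculation gives -44.4 kcal/mol; the difference, 0.3 kcal/mol, is inside the margin.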